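Notes to self on this step. On the alkene `[CH2:10]=[CH:9]OC(=O)OC`, C9 carries the carbonate oxygen and C10 is a bare methylene end. In the peracid `CC(C)[C:4](=[O:1])[O:3][OH:5]`, C4 carries the isopropyl group and the carbonyl oxygen O1 and is joined to O3; O3 is joined to O5, and O5 carries H5.

The step as drawn: `COC(=O)O[CH:9]=[CH2:10].CC(C)[C:4](=[O:1])[O:3][OH:5]>>COC(=O)O[C@H:9]1[CH2:10][O:5]1.CC(C)[C:4]([OH:1])=[O:3]`.

As drawn, from left to right, this step is an epoxidation of an alkene by a peracid (the Prilezhaev reaction).

Reading the drawing: C10-O5 and C9-O5 form, O5-O3 and O5-H5 break, and H5-O1 forms. C10-C9 drops to a single bond, C4-O1 drops to a single bond, and O3-C4 rises to a double bond.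

The forecaster reasoned that the oxygen on C9 should make the double bond a better nucleophile than a bare alkene. It also reasoned that the carbonate carbonyl would pull that lone pair away. The barrier should therefore sit near that of a simple alkene, perhaps slightly under it. The forecaster judged the isopropyl group to be an ordinary alkyl substituent that would leave the peroxide generic. For the energy of the whole step, the forecaster reasoned that a very weak oxygen-oxygen bond and a carbon-carbon pi bond would be traded for two carbon-oxygen bonds and a full carboxylic acid. It concluded that this exchange should be strongly downhill.

Setting up the count: here the level is ωB97M-V/def2-TZVP//B3LYP-D3(BJ)/def2-SVP in the gas phase, energies are told in electronic energy and a barrier is measured from the separated molecules, save where something else is named.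

The climb to the saddle point comes out as a 25.8 kcal/mol barrier above the separated molecules, in electronic energy at ωB97M-V/def2-TZVP//B3LYP-D3(BJ)/def2-SVP in the gas phase.

The blind forecast of 16.0 kcal/mol for the barrier in electronic energy above the separated molecules at ωB97M-V/def2-TZVP//B3LYP-D3(BJ)/def2-SVP in the gas phase lies 9.8 kcal/mol under the calculated value.

Now the kinds of energy, one at a time. Zero-point energy leaves us with a 25.6 kcal/mol barrier above the separated molecules, in electronic energy with zero-point energy at ωB97M-V/def2-TZVP//B3LYP-D3(BJ)/def2-SVP in the gas phase. Enthalpy gives a 25.5 kcal/mol barrier above the separated molecules, in enthalpy at ωB97M-V/def2-TZVP//B3LYP-D3(BJ)/def2-SVP in the gas phase. Free energy comes to a 36.8 kcal/mol barrier above the separated molecules, in free energy (harmonic, 1 atm) at ωB97M-V/def2-TZVP//B3LYP-D3(BJ)/def2-SVP in the gas phase. Switching the treatment of the low modes yields a 38.5 kcal/mol barrier above the separated molecules, in free energy (low modes after Grimme, 1 atm) at ωB97M-V/def2-TZVP//B3LYP-D3(BJ)/def2-SVP in the gas phase.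

The standard state of a free energy for dissolved species fixes each species at unit molar concentration. On that footing the saddle point stands at a 34.9 kcal/mol barrier above the separated molecules, in free energy (harmonic, 1 M) at ωB97M-V/def2-TZVP//B3LYP-D3(BJ)/def2-SVP in the gas phase. With the low modes handled as before, the molar figure is a 36.6 kcal/mol barrier above the separated molecules, in free energy (low modes after Grimme, 1 M) at ωB97M-V/def2-TZVP//B3LYP-D3(BJ)/def2-SVP in the gas phase.

Next question: where does the count begin? The other starting point gives a 32.4 kcal/mol barrier above the complex of the two partners, in electronic energy at ωB97M-V/def2-TZVP//B3LYP-D3(BJ)/def2-SVP in the gas phase. The free-energy count from the same zero is a 31.8 kcal/mol barrier above the complex of the two partners, in free energy (harmonic, 1 atm) at ωB97M-V/def2-TZVP//B3LYP-D3(BJ)/def2-SVP in the gas phase. Counted from the complex of the two partners the barrier in electronic energy at B3LYP-D3(BJ)/def2-SVP in the gas phase is 9.9 kcal/mol higher than counted from the separated molecules. One caution: in a basis of this size each partner borrows the other's basis functions once the two are close, which lowers the complex and the transition state by a few kcal/mol against the separated molecules (basis-set superposition).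

Last, where the step leads. The path ends with a reaction energy that comes to -52.7 kcal/mol between the minima at the two ends of the path, in electronic energy at ωB97M-V/def2-TZVP//B3LYP-D3(BJ)/def2-SVP in the gas phase. The separated species show a reaction energy that comes to -50.1 kcal/mol between the separate, relaxed molecules of the two sides, in electronic energy at ωB97M-V/def2-TZVP//B3LYP-D3(BJ)/def2-SVP in the gas phase.

The blind forecast of -57.0 kcal/mol for the reaction energy in electronic energy between the separate, relaxed molecules of the two sides at ωB97M-V/def2-TZVP//B3LYP-D3(BJ)/def2-SVP in the gas phase lies 6.9 kcal/mol under the calculated value.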